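How high is the barrier of this step, and what does its transition state look like?

Let us begin with what the forecaster could see, and what it could not. It had the structures, and it had the list of bonds that form and break. It had no number from the calculation: no energy, no length, no bond order. Here is the step as it was drawn: `C[C:1]([O:2][C@H:7](c1ccccc1F)[CH:3]=[CH2:8])=[CH2:5]>>C[C:1](=[O:2])[CH2:5][CH2:8]/[CH:3]=[CH:7]/c1ccccc1F`.

The step drawn here, read from left to right, is a Claisen-type [3,3]-sigmatropic rearrangement of an allyl vinyl or allyl aryl ether, sulfide or amine.

Read the left side atom by atom. C1 carries a methyl group, is joined to O2 and has a double bond to C5, a methylene end. O2 is joined to C7, which carries the fluorophenyl ring and C3. C3 has a double bond to C8, the other methylene end. Two changes define the step: C5-C8 forms and O2-C7 breaks. On the way to the right side, C1-O2 rises to a double bond and C7-C3 rises to a double bond, while C5-C1 and C3-C8 each drop to a single bond. C1 thus ends as a ketone carbon that still carries its methyl group. C5 and C8 become the two methylene groups that link it to C3, and the fluorophenyl ring ends on the new alkene at C7.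

What would someone expect from these structures alone? The forecaster reasoned that a ketone would be more stabilized than an aldehyde. It reasoned that the methyl group on C1 would also donate electron density toward C5. The barrier should therefore sit somewhat below that of the unsubstituted parent. The forecaster judged the fluorophenyl group on C7 to be the stronger influence. It reasoned that C7 would take on partial positive or radical-like character as O2-C7 stretched, and that the ring would delocalize that character. The ring would also be conjugated with the new C7-C3 double bond in the product. Both effects should favour bond breaking over bond forming, so O2-C7 should be clearly stretched while C5-C8 should stay fairly long. The forecaster concluded that the transition state would be central, roughly midway along the path.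

Now to the calculation, one item at a time, beginning with the height. Before any energy, fix the convention: unless the sentence names something else, read every energy as electronic energy at ωB97M-V/def2-TZVP on geometries from B3LYP-D3(BJ)/def2-SVP in the gas phase and every barrier as measured from the reactant at its lowest located minimum. For this step the calculation arrives at a 29.9 kcal/mol barrier at ωB97M-V/def2-TZVP//B3LYP-D3(BJ)/def2-SVP in the gas phase, in electronic energy, above the reactant at its lowest located minimum. The blind forecast of 24.0 kcal/mol for the barrier in electronic energy above the reactant at its lowest located minimum at ωB97M-V/def2-TZVP//B3LYP-D3(BJ)/def2-SVP in the gas phase came out 5.9 kcal/mol too low. Across the whole step the computed result is a -21.3 kcal/mol reaction energy at ωB97M-V/def2-TZVP//B3LYP-D3(BJ)/def2-SVP in the gas phase, in electronic energy, between the reactant and the product, each at its lowest located minimum.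

Turn next to the geometry. For the bond being made, the optimised structures show C5-C8 measuring 1.54 Å at the product end of the path and C5-C8 measuring 2.49 Å at the transition state. The forecast of 2.25 Å for C5-C8 came out 0.24 Å too short. For the bond being broken, they show O2-C7 measuring 1.42 Å at the reactant end of the path and O2-C7 measuring 1.93 Å at the transition state. The forecast of 2.05 Å for O2-C7 came out 0.12 Å too long, which counts as a hit.

Bond orders come next, with one more convention: the charges are IAO charges and the bond orders are of Wiberg's kind, in the IAO basis, at B3LYP-D3(BJ)/def2-SVP. The two drawn changes appear at the saddle point as a bond order of 0.24 for C5-C8 at the transition state and a bond order of 0.42 for O2-C7. A second pair stands at a bond order of 1.33 for C1-O2 and a bond order of 1.29 for C7-C3. A third pair stands at a bond order of 1.53 for C5-C1 and a bond order of 1.63 for C3-C8.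

Now put those orders on a scale from start to finish. C5-C8 has made 25% of its change in bond order, and O2-C7 has made 55% of its change in bond order. The two forming and breaking bonds have made 40% of their change in bond order on average, with a synchronicity of 0.62 at the transition state. At the transition state, O2-C7 is further along than C5-C8.

That leaves the course of the path and the place of the saddle point on it. The path runs in one stage. The blind forecast that the transition state would be central does not hold: the transition state is early.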